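The propyl member, then the acetyl member: `CCCc1cccc(-[c:8]2[n:3][s:2][c:4](=O)[o:1]2)c1>>CCCc1cccc([C:8]#[N+:3][S-:2])c1.O=[C:4]=[O:1]` and `CC(=O)c1cccc(-[c:8]2[n:3][s:2][c:4](=O)[o:1]2)c1>>CC(=O)c1cccc([C:8]#[N+:3][S-:2])c1.O=[C:4]=[O:1]`

Read from left to right, both reactions drawn here are of one class: each is a loss of carbon dioxide from a 1,3,4-oxathiazol-2-one to a nitrile sulfide.

Same in both: a benzene ring carrying a five-membered heterocycle through C8, and the heterocycle runs C8, N3, S2, C4, O1 and back to C8. C4 sits between S2 and O1 and also carries an exocyclic carbonyl oxygen. All the reacting atoms are in this ring. Two bonds break, C8-O1 and S2-C4, and no bond forms. As drawn, that opens the ring at two places and splits the molecule into two fragments. One product is carbon dioxide, built from C4, O1 and the exocyclic oxygen. The other keeps the benzene ring and is the nitrile sulfide: C8 is triple-bonded to N3, N3 bears a formal plus charge, and S2, at the end of the chain, bears a formal minus charge. C8 stays bonded to the benzene ring.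

The one change is the group on the benzene ring. The propyl member has a straight three-carbon chain there. The acetyl member has a carbonyl carbon joined to the ring, carrying a methyl group and a doubly bonded oxygen. In both, the group stands meta to the ring carbon that bears C8, with one ring carbon between them. It sits on no atom that loses a bond and on no neighbour of one.

Every barrier below is an electronic energy in the gas phase; no lower barrier is named where the two lie within 1.0 kcal/mol; the two barriers have the same kind of zero: the reactant at its lowest located minimum; the energies at both levels rest on the geometries optimised at B3LYP-D3(BJ)/def2-SVP.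

At B3LYP-D3(BJ)/def2-SVP the barrier is 33.5 kcal/mol for the propyl member and 34.7 kcal/mol for the acetyl member: the two lie 1.2 kcal/mol apart, and the propyl member has the lower barrier.

The propyl member's barrier stands at 41.0 kcal/mol and the acetyl member's at 42.3 kcal/mol at ωB97M-V/def2-TZVP; the propyl member's is the lower by 1.3 kcal/mol.

Set against B3LYP-D3(BJ)/def2-SVP, ωB97M-V/def2-TZVP moves the propyl member's barrier by +7.5 kcal/mol and the acetyl member's by +7.6 kcal/mol; the gap between the two, counted as the acetyl member's barrier less the propyl member's, changes from +1.2 kcal/mol to +1.3 kcal/mol, by 0.1 kcal/mol.

With 189 pairs of 157 reactions of this class counted, the median size of a barrier's move is 7.5 kcal/mol, that of a gap's move 0.4 kcal/mol; 1.0 kcal/mol or less is the move of eight gaps in ten; among the 73 pairs with a called gap at B3LYP-D3(BJ)/def2-SVP the order is the same at ωB97M-V/def2-TZVP for 71, the other way round for none and too close to call for 2; this pair is one of those counted.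

For a further pair of this class, take the gap at B3LYP-D3(BJ)/def2-SVP as the estimate of the gap at ωB97M-V/def2-TZVP, usually to within 1.0 kcal/mol; a single barrier is another matter: its median move, 7.5 kcal/mol, is at least twice the gap's, 0.4 kcal/mol; these numbers are on the change of level alone, not on how true either level is.

This pair's gap moves by 0.1 kcal/mol, within the allowance of 1.0 kcal/mol; the order of the two holds, with the propyl member the lower at B3LYP-D3(BJ)/def2-SVP as at ωB97M-V/def2-TZVP.

How often such an estimate holds was counted on some computed cases of the class; for further cases it may hold less often.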